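Look with me at the ring on the left of this reaction: `C[C@H:2]1[CH:7]=[C:1](c2cc(F)cc(F)c2)[CH2:5][N:3]=[N:6]1>>C/[CH:2]=[CH:7]\[C:1](c1cc(F)cc(F)c1)=[CH2:5].[N:3]#[N:6]`. You count six ring atoms there. C2 carries a methyl group and one hydrogen, and it is bonded to N6 on one side and to C7 on the other. C7 carries a single hydrogen and is joined to C1 by the ring's carbon-carbon double bond. C1 carries the difluorophenyl group and is bonded to C5, a methylene carbon. C5 in turn is bonded to N3, and N3 and N6 are joined by a double bond and carry nothing else.

What does the right side ask of these atoms? C2-N6 breaks and C5-N3 breaks. N3 and N6 leave as dinitrogen. C2-C7 rises to a double bond, C1-C5 rises to a double bond, N3-N6 rises to a triple bond, and C7-C1 drops to a single bond. The step drawn here, read from left to right, is a retro-Diels-Alder loss of dinitrogen from a 3,6-dihydropyridazine to a diene.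

Where do the numbers for this step come from? The saddle point and the minima on both sides were optimised at B3LYP-D3(BJ)/def2-SVP, and every other level you meet here is a single point on those geometries. The level is B3LYP-D3(BJ)/def2-SVP in the gas phase and the energies are given in electronic energy, unless something else is named; a barrier is counted from the reactant at its lowest located minimum. Two things are open for you now. How high is the barrier at this saddle point? And how far does that number differ from one level to the next?

Start with the shifts. Take the dispersion term by itself. At B3LYP-D3(BJ)/def2-SVP, in electronic energy, the D3(BJ) dispersion term moves the barrier, counted from the reactant at its lowest located minimum, by 0.7 kcal/mol, which counts as about the same. What about a level whose name differs in both halves? Going from B3LYP-D3(BJ)/def2-SVP to ωB97X-D/6-311+G(d,p)//B3LYP-D3(BJ)/def2-SVP, in electronic energy in the gas phase, raises the barrier, counted from the reactant at its lowest located minimum, by 4.1 kcal/mol.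

Now for the barriers themselves, in that same order of levels. The barrier in electronic energy above the reactant at its lowest located minimum in the gas phase, always with the saddle point and the minima on both sides as optimised at B3LYP-D3(BJ)/def2-SVP, comes to 13.7 kcal/mol at B3LYP-D3(BJ)/def2-SVP, 14.4 kcal/mol at B3LYP/def2-SVP and 17.8 kcal/mol at ωB97X-D/6-311+G(d,p).

Turn now from the saddle point to the two ends of the step: the ring on the left, the diene and dinitrogen on the right. What separates those two ends in energy? The series opens with a -28.3 kcal/mol reaction energy in electronic energy between the separate, relaxed molecules of the two sides at B3LYP-D3(BJ)/def2-SVP in the gas phase. Next stands a -30.8 kcal/mol reaction energy in electronic energy between the separate, relaxed molecules of the two sides at B3LYP/def2-SVP//B3LYP-D3(BJ)/def2-SVP in the gas phase. The series closes with a -31.2 kcal/mol reaction energy in electronic energy between the separate, relaxed molecules of the two sides at ωB97X-D/6-311+G(d,p)//B3LYP-D3(BJ)/def2-SVP in the gas phase.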